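`Cc1ccc([N:7]=[N+:5]=[N-:1])cc1.Br[C:6]#[CH:8]`

In the azide, N7 carries a benzene ring, and a methyl group sits on the ring carbon opposite N7. The azide chain runs from N7 through N5 to the terminal atom N1; N5 bears a formal positive charge and N1 a formal negative charge. In the alkyne, a triple bond joins C6 and C8. C6 carries a bromine atom and C8 a hydrogen atom, so the two ends of the alkyne differ. The reaction as drawn is `Cc1ccc([N:7]=[N+:5]=[N-:1])cc1.Br[C:6]#[CH:8]>>Cc1ccc(-[n:7]2[n:5][n:1][cH:8][c:6]2Br)cc1`. The step drawn here, read from left to right, is a 1,3-dipolar cycloaddition of an azide to an alkyne. Two bonds form, N7-C6 and N1-C8, and no bond is drawn as breaking. The drawn product has a ring of five atoms, three nitrogen atoms and two carbon atoms, in the sequence N7, N5, N1, C8, C6. The benzene ring stays on N7, the bromine atom stays on C6, and the hydrogen atom stays on C8. The carbon bearing bromine is therefore the ring neighbour of the nitrogen bearing the benzene ring. What the drawing leaves open is the energy of this change and the place of its transition state. Unless something else is named, an energy here is an electronic energy at B3LYP-D3(BJ)/def2-SVP in the gas phase and a barrier is counted from the complex of the two partners. The bond orders are of Wiberg's kind, in the IAO basis. Where does the transition state lie? 28% of the stretch of the path in which the bonds change lies before the transition state. The atom pairs to look at there are N7 with C6 and N1 with C8. On the path, the point at 28% of the stretch of the path in which the bonds change has an electronic energy at B3LYP-D3(BJ)/def2-SVP in the gas phase of 19.8 kcal/mol above the complex of the two partners, with 2.25 Å for N7-C6 (bond order 0.24), 2.15 Å for N1-C8 (0.31). How high is the barrier? Here the calculation finds a barrier that comes to 19.8 kcal/mol above the complex of the two partners, in electronic energy at B3LYP-D3(BJ)/def2-SVP in the gas phase. Beside it stands a barrier that comes to 24.2 kcal/mol above the complex of the two partners, in electronic energy at ωB97M-V/def2-TZVP//B3LYP-D3(BJ)/def2-SVP in the gas phase. How far have the two forming bonds come on average at the transition state? At the transition state the two forming bonds stand, on average, at 21% of their change in bond order; under 40% counts as early and over 60% as late, so it is early; the per cent of the stretch measures something else, the place on the way. The path has a single stage. What do N7-C6 and N1-C8 look like beyond the transition state? On the path, the point at 74% of the stretch of the path in which the bonds change has an electronic energy at B3LYP-D3(BJ)/def2-SVP in the gas phase of 20.0 kcal/mol below the complex of the two partners, with 1.77 Å for N7-C6 (bond order 0.83), 1.59 Å for N1-C8 (1.01). From the point at 74% of that stretch the energy has 47.0 kcal/mol yet to fall to the minimum at the product end of the path. The calculation gives a reaction energy of -67.0 kcal/mol between the minima at the two ends of the path, in electronic energy at B3LYP-D3(BJ)/def2-SVP in the gas phase.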